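A: Start with what is drawn. The reactant is `C[C:8]([C:5](=[O:2])[O:1]O)=[C:6](C)C`. C8 carries a methyl group and the peracid carbon C5. C5 bears the carbonyl oxygen O2 and the oxygen O1, and O1 carries a hydroxyl group. C6, joined to C8 by a double bond, carries two methyl groups.

B: And the product?

A: It is `C[C:8](=[C:5]=[O:2])[C:6](C)(C)[O:1]O`. The hydroperoxy group now sits on C6, and C8, C5 and O2 make up a ketene unit.

B: Then which bonds have to change?

A: C6-O1 forms. C5-O1 breaks. C8-C6 drops to a single bond. C5-C8 rises to a double bond. The reacting atoms C5, C8, C6 and O1 make a ring of four atoms at the transition state.

B: What would somebody say who had only these drawings?

A: The forecaster reasoned that a shift of this kind would be geometrically awkward, so the barrier should be high. The forecaster thought that the oxygen could not stay well bonded to both carbons at once.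

B: And the sequence?

A: The forecaster argued that the two methyl groups on C6 and the methyl group on C8 would support positive charge spreading over the three carbons. It reasoned that O1 would therefore depart from the acyl carbon and only afterwards attach to the tertiary carbon. The forecaster pictured a single saddle with a distinct second stage in which the new carbon-oxygen bond would close.

B: Where did it put the transition state?

A: The forecaster judged the product to be less stable than the conjugated peracid, so the transition state was expected to lie late.

B: Now walk the path. Two conventions, please.

A: On energies, energies are given in electronic energy at B3LYP-D3(BJ)/def2-SVP in the gas phase, unless something else is named, and a barrier is counted from the minimum at the reactant end of the path. On bonding, by bond order is meant the Wiberg bond order in the IAO basis.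

B: Where do O1 and its two carbon partners stand at the start of the stretch?

A: 1% into the stretch of the path in which the bonds change, the electronic energy at B3LYP-D3(BJ)/def2-SVP in the gas phase stands at 20.1 kcal/mol above the minimum at the reactant end of the path; C6-O1 is 2.47 Å long (bond order 0.03), C5-O1 is 1.39 Å long (0.98).

B: Look at the same two distances at the midpoint of the stretch.

A: 50% into that stretch the energy stands at 49.0 kcal/mol; C6-O1 is 2.04 Å long (bond order 0.23), C5-O1 is 1.49 Å long (0.82).

B: Where does the top come?

A: The calculation finds that the transition state comes at 62% of the stretch of the path in which the bonds change. On its position, the blind forecast that the transition state would be late does not hold: judged by how far the bond changes have come, the transition state is central.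

B: How do the two bonds to O1 compare in timing?

A: The calculation says that C6-O1 reaches half of its change at 62% of the stretch of the path in which the bonds change, and C5-O1 reaches half of its change at 68% of that stretch. On the sequence, the blind forecast that C5-O1 would change before C6-O1 along the path has the numbers leaning against it: they put C6-O1 ahead, though not by enough on every measure for a firm call.

B: And the shape of the path?

A: On that, the forecast that the path would run in two stages does not hold: the path runs in one stage.

B: How high is the climb?

A: The calculation gives a barrier of 52.9 kcal/mol in electronic energy above the minimum at the reactant end of the path at B3LYP-D3(BJ)/def2-SVP in the gas phase. A second functional on the same geometry gives a barrier of 54.1 kcal/mol in electronic energy above the minimum at the reactant end of the path at ωB97M-V/def2-TZVP//B3LYP-D3(BJ)/def2-SVP in the gas phase.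

B: And the estimate?

A: On the height, the blind forecast of 42.0 kcal/mol for the barrier in electronic energy above the minimum at the reactant end of the path at B3LYP-D3(BJ)/def2-SVP in the gas phase came out 10.9 kcal/mol too low.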